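The step `[H]/N=[CH:8]/[CH2:3][NH2:6].[H]/[N:9]=[CH:4]/NC>>[NH:6]=[CH2:3].[H]/N=[CH:8]/[CH:4](NC)[NH2:9]` asks for two new bonds and costs two old ones: C4-C8 and N9-H6 form, C3-C8 and N6-H6 break. C3-N6 rises to a double bond and C4-N9 drops to a single bond. C8 keeps its double bond to nitrogen and passes from C3 to C4, and H6 passes from N6 to N9. C3 and N6 leave as a molecule of their own, and C4 keeps its methylamino group.

Where do these changes meet? At the saddle point the reacting atoms form a ring of six atoms: C3, C8, C4, N9, H6 and N6.

At which level was this structure found? The saddle point and the minima on both sides were optimised at B3LYP-D3(BJ)/def2-SVP. The levels B3LYP/def2-SVP and ωB97M-V/def2-TZVP are single points on those structures.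

Two questions stand open. How far does the barrier of this one saddle point differ from level to level, and how far does the reaction energy? Unless something else is named, an energy here is an electronic energy at B3LYP-D3(BJ)/def2-SVP in the gas phase, and a barrier is counted from the separated molecules.

What does each change of level do to the barrier? Start with the dispersion term. In the calculation, at B3LYP-D3(BJ)/def2-SVP, in electronic energy, the D3(BJ) dispersion term lowers the barrier, counted from the separated molecules, by 8.0 kcal/mol. The remaining level brings another functional and another basis set. Here the calculation finds that going from B3LYP-D3(BJ)/def2-SVP to ωB97M-V/def2-TZVP//B3LYP-D3(BJ)/def2-SVP, in electronic energy in the gas phase, raises the barrier, counted from the separated molecules, by 10.5 kcal/mol.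

How high, then, is the barrier itself at each level? In the same order of levels, keeping the structures of the saddle point and of the minima on both sides as B3LYP-D3(BJ)/def2-SVP gave them, the barrier in electronic energy above the separated molecules in the gas phase is 57.2 kcal/mol at B3LYP-D3(BJ)/def2-SVP, 65.2 kcal/mol at B3LYP/def2-SVP and 67.7 kcal/mol at ωB97M-V/def2-TZVP.

And what separates the two sides of the equation, with the saddle point left aside? The calculation gives a reaction energy of 16.0 kcal/mol in electronic energy between the separate, relaxed molecules of the two sides at B3LYP-D3(BJ)/def2-SVP in the gas phase. Next comes a reaction energy of 17.0 kcal/mol in electronic energy between the separate, relaxed molecules of the two sides at B3LYP/def2-SVP//B3LYP-D3(BJ)/def2-SVP in the gas phase. The last entry is a reaction energy of 14.7 kcal/mol in electronic energy between the separate, relaxed molecules of the two sides at ωB97M-V/def2-TZVP//B3LYP-D3(BJ)/def2-SVP in the gas phase.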